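`CC(C)(C)/[CH:7]=[CH:2]/[CH:8]=[CH:1]\[CH:9]=[C:5]=O`

Start at the two ends of the chain: a tert-butyl group sits on C7, and the ketene oxygen sits on C5. You can read the step off this line: `CC(C)(C)/[CH:7]=[CH:2]/[CH:8]=[CH:1]\[CH:9]=[C:5]=O>>CC(C)(C)[C@@H:7]1[CH:2]=[CH:8][CH:1]=[CH:9][C:5]1=O`. The step drawn here, read from left to right, is a six-electron ring closure of a dienylketene to a cyclohexa-2,4-dienone.

What is the molecule on the left? It is an open carbon chain running C7, C2, C8, C1, C9, C5, with its ketene end at C5. The double bond C2-C7 is drawn trans, with the tert-butyl group and C8 on opposite sides. The double bond C1-C8 is drawn cis, with C2 and C9 on the same side. And the molecule on the right? It is a six-membered cyclic ketone, the dienone. Which bond is new? It is C5-C7, and it closes the ring. Which bond is gone? None: the drawing shows no bond that breaks. What happens along the chain, then? As drawn, C2-C7, C1-C8 and C5-C9 each drop to a single bond, while C8-C2 and C9-C1 each rise to a double bond. Now look at C7 once more. It began as a double-bonded carbon, and in the product it is a saturated ring carbon bearing the tert-butyl group, a stereocentre drawn with one configuration. C5 becomes the ketone carbon of the ring.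

Both reaction energies are differences between the reactant and the product, each at its lowest located minimum, product side less reactant side; a single level serves throughout, B3LYP-D3(BJ)/def2-SVP in the gas phase, for geometries and harmonic frequencies too; in this class one molecule becomes another. For this step the calculation gives a reaction energy of -23.2 kcal/mol in electronic energy and of -20.8 kcal/mol with zero-point energy: its correction is +2.4 kcal/mol. Zero-point energy is what vibrations hold even at absolute zero; no molecule is gained or lost here, so the correction reflects stiffer or softer vibrations, not more or fewer of them. Over 14,077 computed steps of every class in which one molecule becomes another (up to 26 non-hydrogen atoms), the median correction is 0.0 kcal/mol, four in five from -0.9 kcal/mol to +1.8 kcal/mol; a step of an unknown class can go by its electronic reaction energy alone, give or take 1.8 kcal/mol. Counting this class alone, 127 steps give a median correction of +1.8 kcal/mol, four in five between +1.6 kcal/mol and +2.3 kcal/mol; this step's own correction lies over that range. With the class known, add 1.8 kcal/mol to a further step's electronic reaction energy to get the one with zero-point energy, with a margin of 0.5 kcal/mol, as far as that range reaches from the median; it is the correction's spread that the margin measures: how accurate the reaction energy is at this level is another matter. On this step the coarser rule adds nothing: -23.2 kcal/mol against -20.8 kcal/mol computed, 2.4 kcal/mol apart, outside the coarser rule's margin of 1.8 kcal/mol. With the class known, -23.2 kcal/mol plus 1.8 kcal/mol comes to -21.4 kcal/mol, which leaves 0.6 kcal/mol to the computed -20.8 kcal/mol, outside the class's margin of 0.5 kcal/mol; here the class's rule comes nearer.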